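The drawing holds this reaction: `Fc1ccc([N:3]=[N+:5]=[N-:8])cc1.C[N:6]=[C:9]=O>>C[n:6]1[n:8][n:5][n:3](-c2ccc(F)cc2)[c:9]1=O`. Partner A is `[N-:8]=[N+:5]=[N:3]c1ccc(F)cc1`, which bears N3, N5 and N8, and partner B is `C[N:6]=[C:9]=O`, which bears N6 and C9. N3 is bonded to a benzene ring with fluorine para to it. N3, N5 and N8 form a chain of three nitrogens, with a formal positive charge on N5 and a formal negative charge on the terminal N8. N6 carries a methyl group, and its neighbour C9 carries the carbonyl oxygen. As drawn, from left to right, this step is a 1,3-dipolar cycloaddition of an organic azide to an isocyanate. Two bonds form, N3-C9 and N8-N6, and the product has a ring of five atoms. No bond breaks as drawn.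

What has to be known next? Does one new bond run ahead of the other, and how long are both at the saddle point? The optimised saddle point has a single imaginary frequency of 441i cm-1 and lengths of 2.04 Å for N3-C9 and 2.04 Å for N8-N6 at the transition state. Bond orders are Wiberg bond orders in the IAO basis and charges are IAO charges, at B3LYP-D3(BJ)/def2-SVP. How far has each bond come? N3-C9 and N8-N6 are about equally far along at the transition state, and the two forming bonds have made 30% of their change in bond order on average at the transition state. The saddle point is early. And the links already present in the two partners? The saddle point has N3-N5 with a bond order of 1.38 at the transition state, N5-N8 with a bond order of 2.09 and C9-N6 with a bond order of 1.71. Does the path pass through any intermediate stage? Along the path the bonds change in one stage.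

Which partner gives electrons? The frontier orbitals offer one measure: the gap from the HOMO of partner B to the LUMO of partner A at B3LYP-D3(BJ)/def2-SVP, 6.5 eV, is smaller than the gap from the HOMO of partner A to the LUMO of partner B at B3LYP-D3(BJ)/def2-SVP, 7.1 eV. The other measure is the charge each partner carries, and the calculation finds a net charge of 0.01 e on partner A at the transition state and a net charge of -0.01 e on partner B at the transition state.

Now the energies. Here the level is ωB97M-V/def2-TZVP//B3LYP-D3(BJ)/def2-SVP in the gas phase, energies are told in electronic energy and a barrier is measured from the separated molecules, save where something else is named. What does it cost to bend each partner into shape? The electronic distortion energy of partner A at B3LYP-D3(BJ)/def2-SVP in the gas phase, 24.9 kcal/mol, is larger than that of partner B, 17.0 kcal/mol. Against that cost stands an electronic interaction energy of -19.8 kcal/mol between the two distorted partners at the transition state at B3LYP-D3(BJ)/def2-SVP in the gas phase. How high is the climb, then? The calculation gives a barrier of 27.0 kcal/mol in electronic energy above the separated molecules at ωB97M-V/def2-TZVP//B3LYP-D3(BJ)/def2-SVP in the gas phase. And where does the step end? It ends with a -31.8 kcal/mol reaction energy in electronic energy between the separate, relaxed molecules of the two sides at ωB97M-V/def2-TZVP//B3LYP-D3(BJ)/def2-SVP in the gas phase.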